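`C[C:9](=O)[O:6]/[CH:8]=[CH:2]\[CH:3]=[N:4]\c1ccccc1>>C[C:9](=O)[N:4](c1ccccc1)/[CH:3]=[CH:2]\[CH:8]=[O:6]`

`COc1ccc(/[N:4]=[CH:3]/[CH:2]=[CH:8]\[O:6][C:9](C)=O)cc1>>COc1ccc([N:4](/[CH:3]=[CH:2]\[CH:8]=[O:6])[C:9](C)=O)cc1`

The two reactions shown share their class: either one, taken from left to right as drawn, is a 1,5-shift of an acyl group from oxygen to nitrogen.

Both reactions have one chain of five atoms, O6, C8, C2, C3 and N4, with an acetyl group, whose carbonyl carbon is C9, and a benzene ring on N4. The hydrogen member is the reaction drawn first, and the methoxy member is the one drawn second. On the left-hand side of each stand an enol acetate at the O6 end of the chain and an imine at the N4 end. On the right-hand side stand an aldehyde at the O6 end and an amide nitrogen at the N4 end, carrying the acetyl group and the ring. Between the two sides, N4-C9 forms and O6-C9 breaks. Within the chain, C3-C2 rises to a double bond and C8-O6 rises to a double bond; N4-C3 drops to a single bond and C2-C8 drops to a single bond. The one group that is changed sits on the benzene ring. The methoxy member carries a methoxy group on the ring carbon para to the carbon bonded to N4, and the hydrogen member carries a hydrogen there. On both sides of each reaction, that group stands on no atom whose bonds change and next to none, with the ring between it and N4.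

Only the level changes; the reaction energies stay electronic and in the gas phase; a difference of 1.0 kcal/mol or less is too close to call; above that, the lower reaction energy is the more negative or less positive one; a reaction energy is, for both members, the difference between the reactant and the product, each at its lowest located minimum, left-hand side subtracted from right-hand side; reactants and products keep the structures optimised at B3LYP-D3(BJ)/def2-SVP, at whichever level their energy is computed.

The hydrogen member's reaction energy at B3LYP/def2-SVP amounts to 2.6 kcal/mol, the methoxy member's to -0.9 kcal/mol; the methoxy member's reaction energy is the lower of the two, by 3.5 kcal/mol.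

At B3LYP-D3(BJ)/def2-SVP the reaction energy of the hydrogen member is -2.5 kcal/mol and that of the methoxy member -6.6 kcal/mol; the difference comes to 4.1 kcal/mol, and the lower value belongs to the methoxy member.

The methoxy member's reaction energy less the hydrogen member's equals the energy of an exchange on paper, in which the methoxy member's reaction runs forwards and the hydrogen member's backwards.

From B3LYP/def2-SVP to B3LYP-D3(BJ)/def2-SVP, -5.1 kcal/mol is the shift of the hydrogen member's reaction energy and -5.7 kcal/mol that of the methoxy member's; with its sign, the difference is -3.5 kcal/mol before and -4.1 kcal/mol after the change, 0.6 kcal/mol apart.

Within the class (170 counted pairs from 149 reactions), a reaction energy shifts by 2.9 kcal/mol in the median, a difference by 0.6 kcal/mol (sizes only); eight in ten differences change by 2.2 kcal/mol at most; a lower member can be named at B3LYP/def2-SVP in 112 pairs: at B3LYP-D3(BJ)/def2-SVP the same member is lower in 101, the other in none, and the call is too close in 11; this pair was itself counted.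

On a further pair from this class, the difference at B3LYP/def2-SVP serves as the estimate at B3LYP-D3(BJ)/def2-SVP, to within 2.2 kcal/mol eight times out of ten; the ranking is kept in 101 of 112 ranked pairs; one reaction energy alone shifts by 2.9 kcal/mol in the median, at least double the 0.6 kcal/mol of a difference; agreement between the two settings is counted; the accuracy of either level is a separate matter.

For this pair the rule is off by 0.6 kcal/mol, a miss within the 2.2 kcal/mol that covers eight pairs in ten; at B3LYP/def2-SVP as at B3LYP-D3(BJ)/def2-SVP, the lower reaction energy belongs to the methoxy member.

How often such an estimate holds was counted on some computed cases of the class; for further cases it may hold less often.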